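Start with `C/[N+:1]([CH2-:9])=[CH:2]\c1ccccc1`. N1 carries a methyl group and stands between two carbons: C2 bears a phenyl group and one hydrogen, and C9 is a bare methylene end. N1 has a formal positive charge, C9 a formal negative one, and N1 is doubly bonded to C2, so the molecule is drawn as an azomethine ylide. Its partner, `Cl[C:8]#[CH:3]`, is an alkyne with a chlorine atom on C8 and a hydrogen on C3.

Which ends of the two molecules can meet? Each end carbon of the ylide can go to either alkyne carbon, and this gives two paths. In `C/[N+:1]([CH2-:9])=[CH:2]\c1ccccc1.Cl[C:8]#[CH:3]>>C[N:1]1[CH2:9][C:8](Cl)=[CH:3][C@@H:2]1c1ccccc1`, the substituted carbon at unsubstituted carbon path, C2-C3 and C9-C8 form. In `C/[N+:1]([CH2-:9])=[CH:2]\c1ccccc1.Cl[C:8]#[CH:3]>>C[N:1]1[CH2:9][CH:3]=[C:8](Cl)[C@@H:2]1c1ccccc1`, the substituted carbon at substituted carbon path, C2-C8 and C9-C3 form. Both paths close a five-membered ring of N1, C2, C9 and the two alkyne carbons, and in both C2-N1 drops to a single bond and C3-C8 drops from a triple to a double bond. The products differ in where the chlorine-bearing C8 sits: next to C9 in `C[N:1]1[CH2:9][C:8](Cl)=[CH:3][C@@H:2]1c1ccccc1` and next to C2 in `CN1CC=C(Cl)[C@@H]1c1ccccc1`.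

What should the fork look like from the structures alone? The forecaster reasoned that the two alkyne ends would be similar in acceptor strength and that the placement of the groups should decide between the paths. On the path joining C2 to C8, the phenyl group and the chlorine atom should get in each other's way on neighbouring atoms. The forecaster thought that pairing C2 with C3 and C9 with C8 would spread the groups around the ring. The forecaster expected that the substituted carbon at unsubstituted carbon path would have the lower barrier.

The setting, unless another is named: electronic energy, ωB97M-V/def2-TZVP//B3LYP-D3(BJ)/def2-SVP, the gas phase, with a barrier measured from the separated molecules. The blind forecast that the substituted carbon at unsubstituted carbon path would have the lower barrier does not hold: the barrier in electronic energy above the separated molecules at ωB97M-V/def2-TZVP//B3LYP-D3(BJ)/def2-SVP in the gas phase on the substituted carbon at substituted carbon path, -1.4 kcal/mol, and that on the substituted carbon at unsubstituted carbon path, -1.4 kcal/mol, are about the same.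

For the transition states, by bond order is meant the Wiberg bond order in the IAO basis, by charge the IAO charge, at B3LYP-D3(BJ)/def2-SVP. In each path the reacting atoms form a ring of five atoms at the transition state. Along the path that joins C2 to C3, C2-C3 has covered 14% of the way to its product bond order at the transition state of the substituted carbon at unsubstituted carbon path, and C9-C8 has covered 17% of the way to its product bond order. C9-C8 and C2-C3 are about equally far along at the transition state of the substituted carbon at unsubstituted carbon path. Turning to the path that joins C2 to C8, C2-C8 has covered 14% of the way to its product bond order at the transition state of the substituted carbon at substituted carbon path, and C9-C3 has covered 16% of the way to its product bond order. C9-C3 and C2-C8 are about equally far along at the transition state of the substituted carbon at substituted carbon path. How far have the two paths moved from the reactants at this point? The transition state is early in both paths.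

Set side by side, the barrier in electronic energy above the separated molecules at ωB97M-V/def2-TZVP//B3LYP-D3(BJ)/def2-SVP in the gas phase of the substituted carbon at unsubstituted carbon path and that of the substituted carbon at substituted carbon path lie 0.0 kcal/mol apart, which counts as about the same. The substituted carbon at unsubstituted carbon path and the substituted carbon at substituted carbon path lie too close to name a winner.

Where does the charge sit at the two transition states? On the alkyne carbons, the path joining C2 to C3 shows -0.27 e on C3 at the transition state of the substituted carbon at unsubstituted carbon path and -0.14 e on C8. The path joining C2 to C8 shows -0.27 e on C3 at the transition state of the substituted carbon at substituted carbon path and -0.14 e on C8. On the end carbons of the ylide, the two paths are about the same in the charge on C2 and the charge on C9, all at the transition state.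

One further pair of barrier values remains. The barrier in electronic energy above the separated molecules at B3LYP-D3(BJ)/def2-SVP in the gas phase on the substituted carbon at substituted carbon path, -3.2 kcal/mol, and that on the substituted carbon at unsubstituted carbon path, -2.9 kcal/mol, are about the same. The final question concerns the two products themselves. The reaction energy in electronic energy between the separate, relaxed molecules of the two sides at ωB97M-V/def2-TZVP//B3LYP-D3(BJ)/def2-SVP in the gas phase on the substituted carbon at substituted carbon path, -96.9 kcal/mol, and that on the substituted carbon at unsubstituted carbon path, -96.7 kcal/mol, are about the same.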